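`O=[C:1]=[CH:4]Br.COc1ccccc1[CH:6]=[O:9]>>COc1ccccc1[C@H:6]1[C@@H:4](Br)[C:1](=O)[O:9]1`

`O=[C:1]=[CH:4]Br.FC(F)[CH:6]=[O:9]>>O=[C:1]1[C@H:4](Br)[C@H:6](C(F)F)[O:9]1`

Read from left to right, both reactions drawn here are of one class: each is a [2+2] cycloaddition of a ketene with a carbonyl compound to a beta-lactone.

Both reactions start from the same ketene, with bromine and one hydrogen on C4 and the carbonyl oxygen on C1, and a double bond joining C4 and C1. The partner in both is an aldehyde, with C6 double-bonded to O9 and one hydrogen on C6. In both, two bonds form: C4-C6 and C1-O9. No bond breaks outright: C4-C1 drops to a single bond, and C6-O9 drops to a single bond. The one group that is changed sits on C6, an atom that gains a bond. In the 2-methoxyphenyl member that group is a benzene ring joined to C6, with a methoxy group on the neighbouring ring carbon. In the difluoromethyl member C6 carries one carbon bearing two fluorines and a hydrogen. The products are four-membered rings made of C1, C4, C6 and O9. In each ring C1 keeps its carbonyl oxygen, C4 keeps the bromine and C6 keeps the group of its member.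

The geometries come from the gas phase for both media; either member's barrier starts from the separated molecules; no lower barrier is named where the two lie within 1.0 kcal/mol; electronic energy and the level B3LYP-D3(BJ)/def2-SVP hold for every barrier here.

The 2-methoxyphenyl member's barrier stands at 11.8 kcal/mol and the difluoromethyl member's at 14.5 kcal/mol in the gas phase; the gap is 2.7 kcal/mol, and the lower barrier is the 2-methoxyphenyl member's.

In a conductor-like polarizable continuum model of toluene, the 2-methoxyphenyl member has a barrier of 11.6 kcal/mol and the difluoromethyl member one of 14.8 kcal/mol; the gap is 3.2 kcal/mol, and the lower barrier is the 2-methoxyphenyl member's.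

With the change of medium the 2-methoxyphenyl member's barrier moves by -0.2 kcal/mol and the difluoromethyl member's by +0.3 kcal/mol; the difluoromethyl member's barrier less the 2-methoxyphenyl member's makes a gap of +2.7 kcal/mol before the change and of +3.2 kcal/mol after, a move of 0.5 kcal/mol.

For the 458 pairs counted in this class, which 356 reactions make up, a single barrier moves by a median of 0.5 kcal/mol, the gap of a pair by a median of 0.3 kcal/mol, signs left aside; eight of ten gaps keep within 0.7 kcal/mol; of the 335 pairs whose gap is called in the gas phase, the order is kept in the conductor-like model of toluene by 318, turned round by none and too close to call for 17; this pair is one of those counted.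

If a further pair of this class is in question, the gap in the gas phase carries over to the conductor-like model of toluene as it is, within 0.7 kcal/mol in eight cases of ten; against a gap's 0.3 kcal/mol, a barrier's own median move is 0.5 kcal/mol: more, but not twice as much; these numbers are on the change of medium alone, not on how true the continuum model is.

With 0.5 kcal/mol, the move of this pair's gap lies within the 0.7 kcal/mol that eight of ten keep; the pair's order holds: the 2-methoxyphenyl member has the lower barrier in the gas phase and in the conductor-like model of toluene.

How often such an estimate holds was counted on some computed cases of the class; for further cases it may hold less often.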